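Which bonds change in this step, and what do I allow for its barrier on a next step of the same class?

Start with the groups on the reacting atoms in the drawing: `COC(OC)[C:8]#[N+:3][N-:6][CH:2]=[CH2:9]>>COC(OC)[C:8]1=[N:3][N:6]=[CH:2][CH2:9]1`. The step drawn here, read from left to right, is a 1,5-electrocyclisation of an N-vinyl nitrile imine.

Take the chain from one end. C8 carries a single substituent, a carbon that bears two methoxy groups and one hydrogen, and the bond from C8 to that carbon is the same on both sides of the arrow. C8 is triply bonded to N3, which bears the formal positive charge. N3 is singly bonded to N6, which bears the formal negative charge. N6 is singly bonded to C2, a carbon with one hydrogen, and C2 is doubly bonded to C9, the methylene end of the vinyl group. The vinyl group has no substituent other than these hydrogens. Five atoms, C8, N3, N6, C2 and C9, thus make an open chain, with C8 at one end and C9 at the other.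

The two ends of that chain are the atoms that join. C8-C9 is the one new bond. C8-N3 is drawn triple in the reactant and double in the product. C2-C9 drops to a single bond, and N6-C2 rises to a double bond. N6-N3 is drawn single on both sides. What is new in the product is a five-membered ring closed by C8-C9, with two carbon-nitrogen double bonds and no formal charges; C9 is now a ring methylene, and the substituent stays on C8.

Gas phase, electronic energies, barriers from the reactant at its lowest located minimum; the geometries come from B3LYP-D3(BJ)/def2-SVP. -3.2 kcal/mol: by so much this step's barrier moves from B3LYP-D3(BJ)/def2-SVP, 16.5 kcal/mol, to ωB97M-V/def2-TZVP, 13.3 kcal/mol. Over 99 steps of the class, computed alike, that change has a median of -3.3 kcal/mol; its middle eight tenths run from -4.6 kcal/mol to -2.9 kcal/mol: this step lies inside that span. Add the class's median to a barrier at B3LYP-D3(BJ)/def2-SVP: in eight of ten or more of these steps the sum lay within 1.3 kcal/mol of the barrier at ωB97M-V/def2-TZVP; on a next step of the class allow for as much. For this step too the sum came within the allowance: 13.2 kcal/mol, 0.1 kcal/mol from its barrier at ωB97M-V/def2-TZVP; with nothing added the two barriers lie 3.2 kcal/mol apart; this step is itself among the 99 steps counted.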